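`C/[N+:8]([CH2-:3])=[CH:5]/[C:10](C)=[O:2].CO[C:1]#[CH:4]>>CO[C:1]1=[CH:4][CH2:3][N:8](C)[C@H:5]1[C:10](C)=[O:2]`

`C/[N+:8]([CH2-:3])=[CH:5]/[C:10](C)=O.C1CC1[C:1]#[CH:4]>>C[N:8]1[CH2:3][CH:4]=[C:1](C2CC2)[C@@H:5]1[C:10](C)=O`

Read from left to right, both reactions drawn here are of one class: each is a 1,3-dipolar cycloaddition of an azomethine ylide to an alkyne.

The azomethine ylide is the same molecule in the methoxy member and the cyclopropyl member. Its chain starts at the methylene carbon C3, which carries the negative charge, and runs to the positively charged nitrogen N8, which bears a methyl group. The double bond from that nitrogen runs to C5, which bears an acetyl group with C10 as its carbonyl carbon. The alkyne has a terminal carbon, C4, with one hydrogen, joined by its triple bond to C1. Two bonds form in both members, C5-C1 and C3-C4, and no bond breaks as drawn. C1-C4 goes from a triple bond to a double bond, and C5-N8 from a double bond to a single bond. The one group that is changed sits on C1, an atom that gains a bond: the methoxy member has a methoxy group there, joined through its oxygen, and the cyclopropyl member has a cyclopropyl ring there, joined through one ring carbon. Each product is a five-membered ring holding one nitrogen and one carbon-carbon double bond. In it, N8 is a neutral amine nitrogen with its methyl group, C5 carries the acetyl group and a hydrogen, and C1 carries the changed group.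

The zero of both barriers is the separated molecules; every barrier below is an electronic energy in the gas phase; one set of geometries, from B3LYP-D3(BJ)/def2-SVP, serves both levels; gaps of 1.0 kcal/mol or less are left uncalled.

At B3LYP/def2-SVP the barrier is 9.7 kcal/mol for the methoxy member and 12.2 kcal/mol for the cyclopropyl member: the two lie 2.5 kcal/mol apart, and the methoxy member has the lower barrier.

For the methoxy member the barrier at B3LYP-D3(BJ)/def2-SVP is 2.0 kcal/mol, for the cyclopropyl member it is 2.9 kcal/mol; at 0.9 kcal/mol apart the two are too close to call.

With the change of level the methoxy member's barrier moves by -7.7 kcal/mol and the cyclopropyl member's by -9.3 kcal/mol; the gap between the two, counted as the cyclopropyl member's barrier less the methoxy member's, changes from +2.5 kcal/mol to +0.9 kcal/mol, by 1.6 kcal/mol.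

Over 32 counted pairs, made of 41 reactions of this class, a barrier's move has a median size of 8.4 kcal/mol, a gap's move one of 0.4 kcal/mol, and eight of ten gaps move by no more than 1.1 kcal/mol; of the 21 pairs with a called gap at B3LYP/def2-SVP the order is the same at B3LYP-D3(BJ)/def2-SVP for 16, the other way round for none and too close to call for 5; this pair is one of those counted.

Should a further pair of this class come up, the gap at B3LYP/def2-SVP stands for the gap at B3LYP-D3(BJ)/def2-SVP, give or take 1.1 kcal/mol in eight cases of ten; a single barrier is another matter: its median move, 8.4 kcal/mol, is at least twice the gap's, 0.4 kcal/mol; none of these numbers says how accurate either level is.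

This pair's own move of the gap, 1.6 kcal/mol, lies beyond the 1.1 kcal/mol that covers eight cases of ten; the order of the two is called at B3LYP/def2-SVP and too close to call at B3LYP-D3(BJ)/def2-SVP.

How often such an estimate holds was counted on some computed cases of the class; for further cases it may hold less often.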